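Seeing `c12nn(CCC[N:8](CCNc3cc(ccc3)Cl)C)c(n2cccc1)=O.C[CH2:2][Br:4]>>C[N@+:8](CCCn1nc2ccccn2c1=O)(CCNc1cccc(Cl)c1)[CH2:2]C.[Br-:4]`, the forecaster thought of the lone pair on N8 attacking C2 from the back and expelling bromide. As drawn, the step is an SN2 attack on an alkyl halide by a tertiary amine.

Follow the reasoning with me. How high should the barrier be? The forecaster reasoned that two neutral molecules were becoming a separated cation and anion, and it expected a strongly polarised transition state. It judged that the three alkyl groups on N8 and the methyl group on C2 would hinder the approach somewhat. What about the groups further along the substrate? The forecaster reasoned that the flexible chain could fold and bring the anilino hydrogen toward the departing bromide. The polar ring could also turn its dipole toward the developing charges. Both effects should trim the electronic barrier. Joining two molecules should carry a penalty in free energy, and folding the chain should add to it. The forecaster inferred a figure for the barrier from these items.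

And what should the two changing bonds look like? The forecaster expected a strongly stretched C2-Br4 bond, and it thought that charge separation would be advanced. The forecaster expected N8-C2 to be fairly short and clearly longer than a finished ammonium bond. It thought the groups around the nitrogen would keep that bond from closing further.

Now let us turn to the numbers. Both energies and geometries were obtained with OrbMol v2, which is a neural network potential. Values are gas-phase free energy (Grimme's treatment of low modes, 298 K, 1 atm), measured from the isolated molecules, if nothing else is said.

So what is the barrier? You get a 44.5 kcal/mol barrier. The blind forecast of 31.0 kcal/mol for the barrier proved 13.5 kcal/mol too low. The path was traced from one initial conformer.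

Next, look at the transition state itself. GFN2-xTB provided charges and Wiberg bond orders. Here you find an N8-C2 bond order of 0.30 at the transition state beside a C2-Br4 bond order of 0.57.

What about the lengths? Begin with the bond that breaks, where the computation gives C2-Br4 at 1.96 Å at the reactant end and C2-Br4 at 2.50 Å in the transition state. The guess of 2.55 Å for C2-Br4 turned out 0.05 Å too long.

Turn to the bond that forms, where the optimised structures give N8-C2 at 1.52 Å in the path's last minimum and N8-C2 at 2.06 Å in the transition state. The guess of 2.08 Å for N8-C2 came out 0.02 Å too long. The potential aims to copy ωB97M-V with def2-TZVPD.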